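`CCC(N)(N)[CH:6](O)[OH:5]`

Here is the step, and you can read its groups straight off the drawing: C6 carries O5, a second hydroxyl group and H6, and the carbon next to it carries two amino groups and an ethyl group: `CCC(N)(N)[CH:6](O)[OH:5]>>CCC(N)(N)[C:6](O)=[O:5].[H][H]`. The steps of one class all share one pattern of changing bonds between the same elements; in this step a hydrogen-hydrogen bond forms, a carbon-hydrogen bond breaks, a hydrogen-oxygen bond breaks and a carbon-oxygen single bond becomes a double bond; the members are steps that start from one molecule, taken from two public data sets and computed anew. The sorting looks at the changing bonds and at which of them share an atom, at nothing beyond in the molecule; the members hold up to 9 non-hydrogen atoms.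

What is the starting molecule? It is a geminal diol at the end of a four-carbon chain, with both hydroxyl groups on C6. Where are the two hydrogens that react? H6 is bonded directly to C6, and H5 is bonded to O5, which is the neighbour of C6. What has to change between these atoms? C6-H6 breaks and O5-H5 breaks. H5-H6 forms, a new bond joining those two hydrogens. C6-O5 rises to a double bond. At the saddle point, H6, C6, O5 and H5 form a ring of four atoms. And what comes out? One molecule splits into two: dihydrogen and a carboxylic acid, in which C6 now bears a double bond to O5 and has lost its hydrogen.

On geometries from B3LYP-D3(BJ)/def2-SVP throughout: electronic energies in the gas phase, with barriers from the minimum at the reactant end of the path. This step's barrier reads 78.2 kcal/mol at B3LYP-D3(BJ)/def2-SVP and 80.4 kcal/mol at ωB97M-V/def2-TZVP, a move by +2.2 kcal/mol. Of its class 106 steps are computed alike: for them that move has a median of +2.6 kcal/mol, and eight of ten lie between +1.9 kcal/mol and +5.4 kcal/mol: this step lies inside that span. A median move of +2.6 kcal/mol is less than the scatter around it: the allowance counts for more than the median; for a next step computed alike expect the barrier at ωB97M-V/def2-TZVP within 2.8 kcal/mol of its barrier at B3LYP-D3(BJ)/def2-SVP plus the class's median: eight of ten or more of the counted steps lay inside. Taken as it is, this step's barrier at B3LYP-D3(BJ)/def2-SVP misses the one at ωB97M-V/def2-TZVP by 2.2 kcal/mol; the class's median added gives a sum of 80.8 kcal/mol, 0.4 kcal/mol away: within the allowance. This step belongs to the 106 steps counted.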